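In `C[C@:6]1(c2ccccc2F)[CH2:7][C:1](=O)[O:4]1>>C[C:6](c1ccccc1F)=[O:4].O=[C:1]=[CH2:7]`, the bonds that have to break are C7-C6 and O4-C1. As drawn, from left to right, this step is a [2+2] cycloreversion of a beta-lactone to a ketene and a carbonyl compound. The reactant `C[C@:6]1(c2ccccc2F)[CH2:7][C:1](=O)[O:4]1` is a beta-lactone, a four-membered ring of three carbons and one oxygen. In this ring C1 is the carbonyl carbon, bonded to its exocyclic oxygen, to the ring oxygen O4 and to the methylene carbon C7. C6 stands between C7 and O4 and carries a methyl group and an ortho-fluorophenyl group; it is drawn with a defined configuration. C6 bears no hydrogen and C7 bears two. The fluorine stands on the phenyl carbon adjacent to the one bonded to C6. The product side holds two molecules. In the ketone `C[C:6](=[O:4])c1ccccc1F`, C6 is the carbonyl carbon and O4 the carbonyl oxygen, with the methyl and ortho-fluorophenyl groups as the two substituents on C6. In the ketene `[CH2:7]=[C:1]=O`, C1 is the central carbon, bonded to its oxygen and to the methylene end C7. New on the product side are two double bonds: C6-O4 rises to a double bond, and C7-C1 rises to a double bond. Each of these two atom pairs is singly bonded in the lactone. The two levels differ in how the energy is computed, not in the structures: the geometries are those of B3LYP-D3(BJ)/def2-SVP; each reaction energy is taken between the separate, relaxed molecules of the two sides; all energies are electronic energies in the gas phase. At B3LYP-D3(BJ)/def2-SVP this step's reaction energy is 27.1 kcal/mol; at B3LYP-D3(BJ)/def2-TZVP it is 21.6 kcal/mol; the shift is -5.5 kcal/mol. Within the class, over 167 counted steps, the shift has its median at -5.9 kcal/mol; -7.3 kcal/mol to -5.4 kcal/mol holds eight of ten; among those counted, this step lies inside that span. As to a further step of the class, its reaction energy at B3LYP-D3(BJ)/def2-SVP less 5.9 kcal/mol stands for the one at B3LYP-D3(BJ)/def2-TZVP, with a margin of 1.4 kcal/mol (how far that span reaches from its median); it is the shift's spread that the margin measures: how near either level comes to the true value is another matter. For this step the rule yields 27.1 kcal/mol less 5.9 kcal/mol, that is 21.2 kcal/mol; at B3LYP-D3(BJ)/def2-TZVP the calculation gives 21.6 kcal/mol; the two values lie 0.4 kcal/mol apart, inside the margin. On the same geometries the more reliable ωB97M-V/def2-TZVP gives this step a reaction energy of +28.8 kcal/mol.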